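Start with the drawing: `C=[C:6](/[N:9]=[N:5]/C)[CH:1]=O>>C=[C:6]=[N:9][N:5](C)[CH:1]=O`. On the left, C6 carries three groups: a terminal methylene on a double bond, a formyl group through its carbon C1, and the azo nitrogen N9. N9 is double-bonded to N5, and N5 bears a methyl group. A class means here the same pattern of bonds that form, break or change their order, between the same elements; its members are steps of two public data sets, computed anew.

The reactant is an open-chain azo compound with an alkene and an aldehyde on the same carbon, and no ring anywhere. C1 is the aldehyde carbon: it holds one hydrogen and a double bond to oxygen, and its remaining bond runs to C6. The molecule is neutral, with no formal charges as drawn. The methyl group on N5 and the methylene end on C6 stay in place through the step, and the formyl group keeps its hydrogen and its oxygen.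

What changes is where the formyl group is attached. C6-C1 breaks and C1-N5 forms, which carries the formyl group from C6, across N9, to the nitrogen at the other end of the azo unit. In the same step C6-N9 rises to a double bond and N9-N5 drops to a single bond. At the transition state the reacting atoms C1, C6, N9 and N5 form a ring of four atoms. The product `C=[C:6]=[N:9][N:5](C)[CH:1]=O` is open-chain and neutral again. Its new features are a cumulated pair of double bonds at C6, one to the methylene carbon and one to N9, and an N5 that bears the formyl group beside its methyl group.

On geometries from B3LYP-D3(BJ)/def2-SVP throughout: electronic energies in the gas phase, with barriers from the minimum at the reactant end of the path. -0.2 kcal/mol: by so much this step's barrier moves from B3LYP/def2-SVP, 45.5 kcal/mol, to B3LYP-D3(BJ)/def2-SVP, 45.3 kcal/mol. For that change the class's median is -0.5 kcal/mol over 30 steps computed alike; eight of ten lie between -1.1 kcal/mol and +0.3 kcal/mol; this step lies inside that span. A small median move, -0.5 kcal/mol: what counts on a next step of this class computed alike is the allowance, 0.8 kcal/mol around the barrier at B3LYP/def2-SVP with the median added: it held in eight of ten or more of these steps. This step's own sum, 45.0 kcal/mol, misses its barrier at B3LYP-D3(BJ)/def2-SVP by 0.3 kcal/mol: within the allowance; with nothing added the two barriers lie 0.2 kcal/mol apart; this step is itself among the 30 steps counted.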